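Note to self, start with what sits on the reacting atoms, as drawn: `COc1ccc([C:4](=[O:6])[Si:7](C)(C)C)cc1>>COc1ccc([C:4][O:6][Si:7](C)(C)C)cc1`. As drawn, from left to right, this step is a 1,2-shift of silicon from carbon to oxygen in an acylsilane.

Left side first. C4 is a carbonyl carbon with three neighbours: O6 through a double bond, Si7 through a single bond, and a carbon of a benzene ring. That ring carries a methoxy group para to the position holding C4. Si7 bears three methyl groups, making it a trimethylsilyl group, and C4 is its fourth partner. O6 has C4 as its one neighbour.

Now the right side, an isomer of the left. Si7 has left C4 and is attached to O6, which now has two neighbours, Si7 and C4. C4 is down to two neighbours, the ring carbon and O6, and has no formal charge: a siloxycarbene as drawn. Si7-O6 forms, Si7-C4 breaks, and C4-O6 drops to a single bond. Neither side carries a formal charge.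

One level serves throughout, B3LYP-D3(BJ)/def2-SVP, and the energies are electronic; as its zero a barrier has the reactant at its lowest located minimum; every structure stays as optimised in the gas phase; a solvent model changes the energy alone. For this step a barrier of 34.1 kcal/mol in the gas phase stands beside one of 35.0 kcal/mol in a conductor-like polarizable continuum model of toluene, a shift of +0.9 kcal/mol with the change of medium. Across the 105 steps counted in this class, a median shift of +0.5 kcal/mol is found, and a span of +0.1 kcal/mol to +0.9 kcal/mol for eight of ten; this step, itself counted, lies at the upper edge of that span. Turning to a further step of this class, to get the barrier in the conductor-like model of toluene, add 0.5 kcal/mol to the one in the gas phase, the margin being 0.4 kcal/mol, the span's greatest distance from the median; no error of a continuum model is in that margin, only the spread of the shift; with 0.4 kcal/mol of margin on 0.5 kcal/mol, eight cases of ten share the sign of the shift, while its size runs from +0.1 kcal/mol to +0.9 kcal/mol. For the step at hand, 34.1 kcal/mol plus 0.5 kcal/mol gives 34.6 kcal/mol; the calculation in the conductor-like model of toluene gives 35.0 kcal/mol; the two lie 0.4 kcal/mol apart, inside the margin; with nothing added the gap would be 0.9 kcal/mol.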